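The ethyl member is drawn as `CC[C:7](C)=[C:4]=O.CC(C)[CH:1]=[C:2]=O>>CC[C@:7]1(C)[C:4](=O)[C@H:1](C(C)C)[C:2]1=O`, and the chloro member as `C[C:7](Cl)=[C:4]=O.CC(C)[CH:1]=[C:2]=O>>CC(C)[C@H:1]1[C:4](=O)[C@@:7](C)(Cl)[C:2]1=O`. The pair shown is made of two reactions of a single class: each time, from left to right as drawn, a [2+2] cycloaddition of two ketenes to a cyclobutane-1,3-dione.

Both reactions share one left-hand partner, the ketene in which C1 carries a hydrogen and an isopropyl group and is doubly bonded to C2, and C2 in turn to oxygen. Both also share the ring type on the right-hand side: a four-membered carbocycle running C7, C4, C1, C2, with a ketone oxygen on C2 and another on C4, and with C1 carrying its hydrogen and isopropyl group. The other left-hand partner is a disubstituted ketene, with C7 doubly bonded to C4 and C4 doubly bonded to oxygen. In the ethyl member C7 carries a methyl and an ethyl group; in the chloro member it carries a methyl group and a chlorine atom. The right-hand side has two bonds that the left-hand side lacks: C7-C2 forms and C4-C1 forms. No bond is lost outright: C7-C4 drops to a single bond, and C1-C2 drops to a single bond. The changed group stands directly on C7, an atom whose bonds change, on each side: on the left at the ketene end, on the right on the ring carbon bonded to C2 and C4.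

One definition serves both members: right-hand side less left-hand side, taken between the separate, relaxed molecules of the two sides; the structures of reactants and products were optimised once, in the gas phase, and both media use them; reaction energies are ranked with their signs, the more negative being the lower, and not ranked at 1.0 kcal/mol or less apart; the four reaction energies are electronic energies, computed at B3LYP-D3(BJ)/def2-SVP. In the gas phase the ethyl member shows a reaction energy of -33.3 kcal/mol, the chloro member one of -36.1 kcal/mol: the chloro member is lower in reaction energy by 2.8 kcal/mol. The reaction energies in a conductor-like polarizable continuum model of toluene are -34.5 kcal/mol (the ethyl member) and -37.2 kcal/mol (the chloro member); the two differ by 2.7 kcal/mol, with the chloro member the lower. The difference, the chloro member's reaction energy less the ethyl member's, is itself a reaction energy: that of a formal exchange, the chloro member's reaction run forwards and the ethyl member's run backwards. The ethyl member's reaction energy shifts by -1.2 kcal/mol between the gas phase and the conductor-like model of toluene; the chloro member's shifts by -1.1 kcal/mol; the difference reads -2.8 kcal/mol in the gas phase and -2.7 kcal/mol in the conductor-like model of toluene and so changes by 0.1 kcal/mol. For 31 counted pairs from 32 reactions of the class, the median shift of a reaction energy is 1.3 kcal/mol in size, the median change of a difference 0.1 kcal/mol; eight in ten differences change by 0.2 kcal/mol or less; a lower member can be named in the gas phase in 25 pairs: in the conductor-like model of toluene the same member is lower in 24, the other in none, and the call is too close in 1; the pairs counted for the class include this pair. If a further pair from the class is to be judged, take the difference as it stands in the gas phase and use that value in the conductor-like model of toluene: eight pairs out of ten stay within 0.2 kcal/mol; the ranking is kept in 24 of 25 ranked pairs; for a single reaction energy the median shift is 1.3 kcal/mol: at least twice a difference's 0.1 kcal/mol; agreement between the two settings is counted; the accuracy of the continuum model is a separate matter. In this pair the difference changes by 0.1 kcal/mol, within the rule's 0.2 kcal/mol; in the gas phase as in the conductor-like model of toluene, the lower reaction energy belongs to the chloro member.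

How often such an estimate holds was counted on some computed cases of the class; for further cases it may hold less often.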